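Five reacting atoms form the ring at the transition state of `COC(=O)[N:9]=[N+:5]=[N-:3].C[C:8](C)=[CH:1]C(=O)C(F)(F)F>>COC(=O)[N:9]1[N:5]=[N:3][C:8](C)(C)[C@H:1]1C(=O)C(F)(F)F`: N9, N5, N3, C8 and C1. As drawn, from left to right, this step is a 1,3-dipolar cycloaddition of an azide to an alkene. In the azide, N9 bears the ester group, N5 carries the formal positive charge and the terminal atom N3 carries the formal negative charge. In the alkene, C8 bears two methyl groups, while C1 bears one hydrogen and a carbonyl group that carries the trifluoromethyl group. Two bonds form, N9-C1 and N3-C8. C1-C8 drops to a single bond, and N9-N5 drops to a single bond as well. The saddle point and the minima on both sides of it were optimised at B3LYP-D3(BJ)/def2-SVP in gas phase. Every other level here is a single point on those geometries. How high does the barrier stand at the geometry's own level? What does each single point do to it, and what becomes of the reaction energy? Energies are given in electronic energy at B3LYP-D3(BJ)/def2-SVP in the gas phase and a barrier is counted from the separated molecules, unless something else is named.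

Two single points share the name of the geometry's functional, and they come first. First, going from B3LYP-D3(BJ)/def2-SVP to B3LYP/6-31G(d)//B3LYP-D3(BJ)/def2-SVP, in electronic energy in the gas phase, raises the barrier, counted from the separated molecules, by 9.0 kcal/mol (this shift includes the effect of dropping the dispersion correction). Next, going from B3LYP-D3(BJ)/def2-SVP to B3LYP-D3(BJ)/def2-TZVP//B3LYP-D3(BJ)/def2-SVP, in electronic energy in the gas phase, raises the barrier, counted from the separated molecules, by 6.9 kcal/mol. Three levels with other functionals remain. Keeping that basis set, going from B3LYP-D3(BJ)/def2-SVP to M06-2X/def2-TZVP//B3LYP-D3(BJ)/def2-SVP, in electronic energy in the gas phase, raises the barrier, counted from the separated molecules, by 11.4 kcal/mol. The same basis set serves the next single point: going from B3LYP-D3(BJ)/def2-SVP to ωB97M-V/def2-TZVP//B3LYP-D3(BJ)/def2-SVP, in electronic energy in the gas phase, raises the barrier, counted from the separated molecules, by 8.3 kcal/mol. The last single point brings a basis set of its own: going from B3LYP-D3(BJ)/def2-SVP to ωB97X-D/6-311+G(d,p)//B3LYP-D3(BJ)/def2-SVP, in electronic energy in the gas phase, raises the barrier, counted from the separated molecules, by 7.9 kcal/mol.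

Now the barriers themselves, with the geometry's own level at the head of the same series. The barrier in electronic energy above the separated molecules in the gas phase, always with the saddle point and the minima on both sides as optimised at B3LYP-D3(BJ)/def2-SVP, comes to 15.2 kcal/mol at B3LYP-D3(BJ)/def2-SVP, 24.2 kcal/mol at B3LYP/6-31G(d), 22.1 kcal/mol at B3LYP-D3(BJ)/def2-TZVP, 26.6 kcal/mol at M06-2X/def2-TZVP, 23.5 kcal/mol at ωB97M-V/def2-TZVP and 23.1 kcal/mol at ωB97X-D/6-311+G(d,p).

The other end of the path is the product, and the levels keep their order here too. The calculation opens with a reaction energy that comes to -24.5 kcal/mol between the separate, relaxed molecules of the two sides, in electronic energy at B3LYP-D3(BJ)/def2-SVP in the gas phase. Next stands a reaction energy that comes to -16.6 kcal/mol between the separate, relaxed molecules of the two sides, in electronic energy at B3LYP/6-31G(d)//B3LYP-D3(BJ)/def2-SVP in the gas phase. The series continues with a reaction energy that comes to -16.0 kcal/mol between the separate, relaxed molecules of the two sides, in electronic energy at B3LYP-D3(BJ)/def2-TZVP//B3LYP-D3(BJ)/def2-SVP in the gas phase. After that comes a reaction energy that comes to -23.1 kcal/mol between the separate, relaxed molecules of the two sides, in electronic energy at M06-2X/def2-TZVP//B3LYP-D3(BJ)/def2-SVP in the gas phase. Then stands a reaction energy that comes to -27.1 kcal/mol between the separate, relaxed molecules of the two sides, in electronic energy at ωB97M-V/def2-TZVP//B3LYP-D3(BJ)/def2-SVP in the gas phase. The series closes with a reaction energy that comes to -26.6 kcal/mol between the separate, relaxed molecules of the two sides, in electronic energy at ωB97X-D/6-311+G(d,p)//B3LYP-D3(BJ)/def2-SVP in the gas phase.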